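`CC[C:4]1=[CH:6][CH:5]=[CH:1]C1.C[N:3]=[O:2]`

Six atoms make up the ring in which everything happens: C1, C5, C6 and C4 of the diene `CC[C:4]1=[CH:6][CH:5]=[CH:1]C1`, and N3 and O2 of the nitroso compound `C[N:3]=[O:2]`. The ethyl group stands on C4, the methyl group on N3. Two new bonds close that ring: C4-N3 forms and C1-O2 forms. Inside the carbon chain, C4-C6 drops to a single bond, C5-C1 drops to a single bond, and C6-C5 rises to a double bond. N3-O2 drops to a single bond as well. The product is the bicycle `CC[C@]12C=C[C@H](C1)ON2C`, and the saddle point located for it is the endo one.

For anyone planning this reaction the question is plain: how high is the climb? And a second question hides behind it: which kind of energy is meant when a paper quotes the barrier? One saddle point carries several numbers, each of them correct.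

A convention comes before any number: unless something else is named, an energy here is an electronic energy at ωB97M-V/def2-TZVP on geometries from B3LYP-D3(BJ)/def2-SVP in the gas phase, and a barrier is counted from the separated molecules. In that bare form the calculation gives a barrier in electronic energy above the separated molecules at ωB97M-V/def2-TZVP//B3LYP-D3(BJ)/def2-SVP in the gas phase that comes to 11.1 kcal/mol.

The vibrations of the molecules come next. As for the zero-point term, going from electronic energy to electronic energy with zero-point energy at B3LYP-D3(BJ)/def2-SVP in the gas phase raises the barrier, counted from the separated molecules, by 2.4 kcal/mol. The cycloaddition then shows a barrier in electronic energy with zero-point energy above the separated molecules at ωB97M-V/def2-TZVP//B3LYP-D3(BJ)/def2-SVP in the gas phase that comes to 13.6 kcal/mol.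

The enthalpy of activation is the difference in heat content between the saddle point and the starting molecules, thermal motion included. For this pair of molecules it appears as a barrier in enthalpy above the separated molecules at ωB97M-V/def2-TZVP//B3LYP-D3(BJ)/def2-SVP in the gas phase that comes to 12.5 kcal/mol.

What does the free energy do to the picture? Here going from electronic energy to free energy (harmonic, 1 atm) at B3LYP-D3(BJ)/def2-SVP in the gas phase raises the barrier, counted from the separated molecules, by 15.7 kcal/mol. The computed result is a barrier in free energy (harmonic, 1 atm) above the separated molecules at ωB97M-V/def2-TZVP//B3LYP-D3(BJ)/def2-SVP in the gas phase that comes to 26.8 kcal/mol.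

Soft vibrations are a weak point of the harmonic treatment. Does handling them differently move the number? With that treatment the same saddle point has a barrier in free energy (low modes after Grimme, 1 atm) above the separated molecules at ωB97M-V/def2-TZVP//B3LYP-D3(BJ)/def2-SVP in the gas phase that comes to 26.8 kcal/mol.

The last choice is the standard state to which the free energy refers. Changing it leaves a barrier in free energy (low modes after Grimme, 1 M) above the separated molecules at ωB97M-V/def2-TZVP//B3LYP-D3(BJ)/def2-SVP in the gas phase that comes to 24.9 kcal/mol.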